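The acetyl(methyl)amino member: `Br[C:2]#[N+:4][O-:9].CC(=O)N(C)[C:6](C)=[CH2:8]>>CC(=O)N(C)[C@:6]1(C)[O:9][N:4]=[C:2](Br)[CH2:8]1`. The acetyl member: `Br[C:2]#[N+:4][O-:9].CC(=O)[C:6](C)=[CH2:8]>>CC(=O)[C@@:6]1(C)[O:9][N:4]=[C:2](Br)[CH2:8]1`. As drawn, from left to right, either reaction is a 1,3-dipolar cycloaddition of a nitrile oxide to an alkene.

Both reactions use the same nitrile oxide, a chain of C2, N4 and O9 with bromine on C2, a formal positive charge on N4 and a formal negative charge on O9. Its partner in each reaction is an alkene with a methylene end at C8 and a methyl group on C6. In both reactions C2-C8 forms and O9-C6 forms, so the two ends of the chain join the two alkene carbons. C8-C6 drops to a single bond, and C2-N4 drops from the triple bond drawn in the nitrile oxide to the double bond drawn in the product. No bond breaks as drawn. The one group that is changed stands on C6, an atom that gains a bond. In the acetyl(methyl)amino member, C6 is bonded to a nitrogen that carries a methyl group and an acetyl group. In the acetyl member, C6 is bonded directly to the carbonyl carbon of an acetyl group. Each product is a five-membered ring of O9, N4, C2, C8 and C6. In it C2 keeps the bromine and is double-bonded to N4, C8 is a ring methylene, and C6 carries the methyl group and the changed group.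

Both members' barriers are counted from the separated molecules; the barriers are given in electronic energy, in the gas phase; at 1.0 kcal/mol or less a gap counts as too close to call; one set of geometries, from B3LYP-D3(BJ)/def2-SVP, serves both levels. At B3LYP-D3(BJ)/def2-SVP, the acetyl(methyl)amino member has a barrier of 4.5 kcal/mol and the acetyl member one of 2.7 kcal/mol: the acetyl member has the lower barrier, by 1.8 kcal/mol. For the acetyl(methyl)amino member the barrier at ωB97M-V/def2-TZVP is 10.5 kcal/mol, for the acetyl member it is 8.0 kcal/mol: the two lie 2.5 kcal/mol apart, and the acetyl member has the lower barrier. With the change of level the acetyl(methyl)amino member's barrier moves by +6.0 kcal/mol and the acetyl member's by +5.3 kcal/mol; taken as the acetyl member's barrier less the acetyl(methyl)amino member's, the gap is -1.8 kcal/mol at B3LYP-D3(BJ)/def2-SVP and -2.5 kcal/mol at ωB97M-V/def2-TZVP, a move of 0.7 kcal/mol. Among 847 counted pairs that 938 reactions of the class form, by size, the median move is 4.8 kcal/mol for a barrier and 0.3 kcal/mol for a gap, and eight gaps of ten move by 0.6 kcal/mol or less; of the 475 pairs whose gap is called at B3LYP-D3(BJ)/def2-SVP, the order at ωB97M-V/def2-TZVP is the same in 435, the reverse in none and too close to call in 40; the class's count takes in this pair too. Should a further pair of this class come up, take the gap at B3LYP-D3(BJ)/def2-SVP as the estimate of the gap at ωB97M-V/def2-TZVP, usually to within 0.6 kcal/mol; against a gap's 0.3 kcal/mol, a barrier's own median move is 4.8 kcal/mol: twice as much or more; how true either level is lies outside these numbers. The gap of this pair moves by 0.7 kcal/mol, which lies beyond the 0.6 kcal/mol that covers eight cases of ten; the order of the two holds, with the acetyl member the lower at B3LYP-D3(BJ)/def2-SVP as at ωB97M-V/def2-TZVP.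

How often such an estimate holds was counted on some computed cases of the class; for further cases it may hold less often.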